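`C[C:8]1=[C:9](Br)[C@@H:11]2[C:2](=O)[O:10][C@H:7]1[C:1](C(F)(F)F)=[CH:6]2>>O=[C:2]=[O:10].C[c:8]1[cH:7][c:1](C(F)(F)F)[cH:6][cH:11][c:9]1Br`

`C[C:8]1=[C:9](C(F)(F)F)[C@H:11]2[C:2](=O)[O:10][C@@H:7]1[C:1](C(F)(F)F)=[CH:6]2>>O=[C:2]=[O:10].C[c:8]1[cH:7][c:1](C(F)(F)F)[cH:6][cH:11][c:9]1C(F)(F)F`

Read from left to right, both reactions drawn here are of one class: each is a retro-Diels-Alder loss of carbon dioxide from the bicyclic adduct of a 2-pyrone and an alkyne.

Same in both: the cage. Each reactant is a bicycle, with two bridgeheads joined by three bridges of two atoms each; the four carbons of two bridges and the two bridgeheads make up a six-membered carbocycle. The bridgeheads are C7 and C11, each carrying a hydrogen. One bridge is C8 and C9, joined by a double bond: C8 bears a methyl group and is bonded to C7, and C9 is bonded to C11. The second bridge is C1 and C6, also joined by a double bond: C1 bears a trifluoromethyl group in both members and is bonded to C7, and C6 carries a hydrogen and is bonded to C11. The third bridge is O10 and C2: O10 is bonded to C7, C2 is bonded to C11, and C2 is a carbonyl carbon.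

Two bonds break, C11-C2 and C7-O10, and no new bond forms. O10-C2 rises to a double bond, and C2, O10 and the carbonyl oxygen leave as carbon dioxide. The carbocycle remains as a benzene ring, with the methyl group on C8, the trifluoromethyl group on C1 and hydrogens on C7, C6 and C11.

The one change is the group on C9: a bromine atom in the bromo member, a second trifluoromethyl group in the trifluoromethyl member. C9 is next to C11, where C11-C2 breaks, and the group stays on C9 in the benzene product.

For either member a barrier is the height above the reactant at its lowest located minimum; both kinds of energy are computed on one set of geometries, optimised at B3LYP-D3(BJ)/def2-SVP, with the harmonic frequencies from there; gaps of 1.0 kcal/mol or less are left uncalled; all barriers here come from one level, B3LYP-D3(BJ)/def2-SVP, in the gas phase; the zero-point-corrected energy is the electronic energy plus the zero-point energy of the harmonic vibrations.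

In electronic energy one finds a barrier of 16.6 kcal/mol for the bromo member and of 18.1 kcal/mol for the trifluoromethyl member; the gap is 1.5 kcal/mol, and the lower barrier is the bromo member's.

The bromo member's barrier stands at 14.5 kcal/mol and the trifluoromethyl member's at 16.0 kcal/mol in the zero-point-corrected energy: the bromo member has the lower barrier, by 1.5 kcal/mol.

From electronic energy to the zero-point-corrected energy the bromo member's barrier moves by -2.1 kcal/mol and the trifluoromethyl member's by -2.1 kcal/mol; the gap, the trifluoromethyl member's barrier less the bromo member's, stays at +1.5 kcal/mol: unchanged to the tenth.

For the 329 pairs counted in this class, which 247 reactions make up, a barrier's move has a median size of 1.7 kcal/mol, a gap's move one of 0.1 kcal/mol, and eight of ten gaps move by no more than 0.2 kcal/mol; of the 129 pairs whose gap is called in electronic energy, the order in the zero-point-corrected energy is the same in 123, the reverse in none and too close to call in 6; this pair is among those counted.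

Should a further pair of this class come up, take the gap in electronic energy as the estimate of the gap in the zero-point-corrected energy, usually to within 0.2 kcal/mol; against a gap's 0.1 kcal/mol, a barrier's own median move is 1.7 kcal/mol: twice as much or more; these numbers leave aside how near the harmonic treatment comes to the truth.

Here the gap moves by 0.0 kcal/mol, which is within the allowance of 0.2 kcal/mol; and the order stands: the lower barrier is the bromo member's in electronic energy and in the zero-point-corrected energy.

How often such an estimate holds was counted on some computed cases of the class; for further cases it may hold less often.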